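How do the two ways of joining `c1ccc([C:9]#[N+:5][CH2-:1])cc1` to `CS[C:8]#[CH:2]` compare at their transition states?

Both paths start from these same two molecules, and both close a ring in one step. In the phenyl-bearing molecule, C9 carries the phenyl ring and has a triple bond to N5, which bears a formal positive charge. N5 is joined in turn to the methylene end C1, which bears a formal negative charge. In the alkyne, C8 carries the methylthio group and has a triple bond to C2, the terminal carbon with its one hydrogen. On both paths C9 and C1 each take one alkyne carbon, the phenyl ring stays on C9 and the methylthio group stays on C8. In both products N5 has a double bond to C9 and a single bond to C1, and the formal charges are gone. The bond C8-C2, drawn triple in the alkyne, is drawn double in each product.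

The fork comes down to one choice: which alkyne carbon meets C9. C1 takes the carbon that is left. On the substituted carbon at substituted carbon path, `c1ccc([C:9]#[N+:5][CH2-:1])cc1.CS[C:8]#[CH:2]>>CS[C:8]1=[CH:2][CH2:1][N:5]=[C:9]1c1ccccc1`, C9-C8 forms and C1-C2 forms. The phenyl-bearing carbon meets the sulfur-bearing carbon here, and the methylene end meets the terminal carbon. On the substituted carbon at unsubstituted carbon path, `c1ccc([C:9]#[N+:5][CH2-:1])cc1.CS[C:8]#[CH:2]>>CS[C:8]1=[CH:2][C:9](c2ccccc2)=[N:5][CH2:1]1`, C9-C2 forms and C1-C8 forms. Here the phenyl-bearing carbon meets the terminal carbon, and the methylene end meets the sulfur-bearing carbon. The products are `CSC1=CCN=C1c1ccccc1` and `CSC1=CC(c2ccccc2)=NC1`, and each holds a five-membered ring with one nitrogen in it. In `CSC1=CCN=C1c1ccccc1` the phenyl-bearing and sulfur-bearing ring carbons are neighbours. In `CSC1=CC(c2ccccc2)=NC1` a hydrogen-bearing ring carbon stands between them.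

Three questions are open. How far have the new bonds come at each transition state? How high is each barrier? And does either path stand apart in its barrier or in its reaction energy?

For the progress of each bond, the bond orders are of Wiberg's kind, in the IAO basis, at B3LYP-D3(BJ)/def2-SVP. Start with the path that joins the two substituted carbons. Here the calculation finds that C9-C8 has covered 15% of the way to its product bond order at the transition state of the substituted carbon at substituted carbon path, and that C1-C2 has covered 21% of the way to its product bond order. Now take the path that joins the phenyl-bearing carbon to the terminal carbon. In the computed structure, C9-C2 has covered 19% of the way to its product bond order at the transition state of the substituted carbon at unsubstituted carbon path, and C1-C8 has covered 14% of the way to its product bond order. Side by side, the two paths are about the same in the mean share of their change in bond order that the two forming bonds have made and the synchronicity, all at the transition state. As for position on the path, the transition state is early in both paths.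

Energies come next. What follows is electronic energy at ωB97M-V/def2-TZVP on geometries from B3LYP-D3(BJ)/def2-SVP in the gas phase, with each barrier counted from the separated molecules, wherever nothing else is named. For the two paths, the barrier in electronic energy above the separated molecules at ωB97M-V/def2-TZVP//B3LYP-D3(BJ)/def2-SVP in the gas phase on the substituted carbon at unsubstituted carbon path, 5.3 kcal/mol, and that on the substituted carbon at substituted carbon path, 4.7 kcal/mol, are about the same. Put as a gap, the barrier in electronic energy above the separated molecules at ωB97M-V/def2-TZVP//B3LYP-D3(BJ)/def2-SVP in the gas phase of the substituted carbon at substituted carbon path and that of the substituted carbon at unsubstituted carbon path lie 0.6 kcal/mol apart, which counts as about the same. The substituted carbon at substituted carbon path and the substituted carbon at unsubstituted carbon path lie too close to name a winner.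

The two ring products remain to be set side by side: the reaction energy in electronic energy between the separate, relaxed molecules of the two sides at ωB97M-V/def2-TZVP//B3LYP-D3(BJ)/def2-SVP in the gas phase on the substituted carbon at unsubstituted carbon path, -99.6 kcal/mol, is lower than that on the substituted carbon at substituted carbon path, -96.5 kcal/mol. One further comparison of the barriers closes the answer: the barrier in electronic energy above the separated molecules at B3LYP-D3(BJ)/def2-SVP in the gas phase on the substituted carbon at unsubstituted carbon path, 2.0 kcal/mol, and that on the substituted carbon at substituted carbon path, 1.5 kcal/mol, are about the same.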